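Notes to self on this one. Two bonds are at stake in `C1CCCCc2c(C1)n1ncc(-c3ccccc3)c1[n:9][cH:5]2.C[CH2:3][Br:7]>>c1(-c2cnn3c4c([cH:5][n+:9](c32)[CH2:3]C)CCCCCC4)ccccc1.[Br-:7]`: N9-C3 and C3-Br7. N9-C3 forms and C3-Br7 breaks. C3 is the methylene carbon of the bromoethane. N9 is a ring nitrogen of the substrate, in the six-membered ring, with C5 as its neighbour. That ring shares one edge with a five-membered ring bearing a phenyl group and another with a carbocycle of eight atoms. On the left stand two neutral molecules. On the right N9 carries the ethyl group and a formal positive charge, and Br7 is bromide.

In kind, the step is an SN2 attack on an alkyl halide by a pyridine-type ring nitrogen.

How high is the barrier of this step? Which kind of energy does a given number belong to, and from where is it counted?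

To pin the numbers down: gas-phase electronic energy is meant, counted from the separated molecules, save where noted. Both energies and geometries rest on the neural network potential OrbMol v2.

In these terms the substrate and the bromoethane face a 29.8 kcal/mol barrier above the isolated molecules, in electronic energy. One starting conformer stands behind the barrier.

Now change the kind of energy. The low-mode treatment after Grimme places each vibration's entropy between that of a harmonic oscillator and that of a free rotor, the softer the vibration the closer to the rotor, while zero-point energy and enthalpy stay harmonic. With that treatment the same saddle point stands at a 43.3 kcal/mol barrier above the separated molecules, in free energy (298 K and 1 atm, Grimme's treatment of low modes). Written as a shift, the barrier from the separated molecules rises by 13.5 kcal/mol when free energy is used instead of electronic energy.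

Next, the other choice of zero. The two molecules can also be taken as one associated pair, with Br7 bonded to C3 and N9 unbonded to it. What if the count begins at that pair? The calculation then has a 36.1 kcal/mol barrier above the two partners' complex, in electronic energy. Counting from the complex of the two partners instead of the separated molecules puts 6.3 kcal/mol on the electronic barrier. Same pair, other kind of energy: the saddle point stands at a 36.9 kcal/mol barrier above the complex of the two partners, in free energy. The potential stands in for ωB97M-V in def2-TZVPD.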